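`C[C@:9]1([C:6](=O)c2ccccc2F)[CH:8]=[CH:1][CH:7]=[CH:2]1`

I start with the drawing. C9 is a saturated carbon in a five-membered ring. It carries a methyl group and the acyl carbon C6. C6 holds the carbonyl oxygen and a benzene ring with fluorine ortho to the carbonyl. C9 has two ring neighbours, C8 and C2, and each of them bears one hydrogen and belongs to a ring double bond.

Here is the step as drawn: `C[C@:9]1([C:6](=O)c2ccccc2F)[CH:8]=[CH:1][CH:7]=[CH:2]1>>C[C:9]1=[CH:2][CH:7]=[CH:1][C@@H:8]1[C:6](=O)c1ccccc1F`.

The step drawn here, read from left to right, is a [1,5]-sigmatropic shift of an acyl group around a cyclopentadiene ring.

I commit to the bond changes. C6-C8 forms and C6-C9 breaks. C9-C2 rises to a double bond, and C1-C7 rises to a double bond. C8-C1 drops to a single bond, and C7-C2 drops to a single bond.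

Before any number, I take up a blind forecast made from the structures alone. The forecaster reasoned that an acyl group would be a good migrant. It reasoned that the carbonyl pi system could overlap with the ring pi system in the transition state. The barrier should then sit under that of a simple alkyl shift and of a hydrogen shift on the same ring. The forecaster reasoned that a methyl group on a ring double bond would give a more substituted, more stable diene. It reasoned, mistakenly, that the carbonyl could conjugate weakly with the diene next to it; in fact the saturated carbon C8 separates the two in the product. The product should be the more stable side.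

Now I need a convention. The level is ωB97M-V/def2-TZVP//B3LYP-D3(BJ)/def2-SVP in the gas phase and the energies are given in electronic energy, unless something else is named; a barrier is counted from the reactant at its lowest located minimum.

How high is the climb? The calculation finds a barrier in electronic energy above the reactant at its lowest located minimum at ωB97M-V/def2-TZVP//B3LYP-D3(BJ)/def2-SVP in the gas phase that comes to 20.2 kcal/mol. The blind forecast of 21.0 kcal/mol for the barrier in electronic energy above the reactant at its lowest located minimum at ωB97M-V/def2-TZVP//B3LYP-D3(BJ)/def2-SVP in the gas phase came out 0.8 kcal/mol too high, which counts as a hit.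

I move on to the other kinds of energy, one at a time. I write down a barrier in electronic energy with zero-point energy above the reactant at its lowest located minimum at ωB97M-V/def2-TZVP//B3LYP-D3(BJ)/def2-SVP in the gas phase that comes to 19.1 kcal/mol. The enthalpy of activation is the difference in enthalpy between the saddle point and the reactant. For that kind I get a barrier in enthalpy above the reactant at its lowest located minimum at ωB97M-V/def2-TZVP//B3LYP-D3(BJ)/def2-SVP in the gas phase that comes to 18.9 kcal/mol. Free energy is next, and I note a barrier in free energy (harmonic, 1 atm) above the reactant at its lowest located minimum at ωB97M-V/def2-TZVP//B3LYP-D3(BJ)/def2-SVP in the gas phase that comes to 20.1 kcal/mol. Then come the low modes. I land on a barrier in free energy (low modes after Grimme, 1 atm) above the reactant at its lowest located minimum at ωB97M-V/def2-TZVP//B3LYP-D3(BJ)/def2-SVP in the gas phase that comes to 19.5 kcal/mol. The standard state remains. I record a barrier in free energy (harmonic, 1 M) above the reactant at its lowest located minimum at ωB97M-V/def2-TZVP//B3LYP-D3(BJ)/def2-SVP in the gas phase that comes to 20.1 kcal/mol, and then a barrier in free energy (low modes after Grimme, 1 M) above the reactant at its lowest located minimum at ωB97M-V/def2-TZVP//B3LYP-D3(BJ)/def2-SVP in the gas phase that comes to 19.5 kcal/mol.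

Now I keep the geometries fixed and change the level. The barrier in electronic energy above the reactant at its lowest located minimum in the gas phase, always with the saddle point and the minima on both sides as optimised at B3LYP-D3(BJ)/def2-SVP, comes to 17.9 kcal/mol at B3LYP-D3(BJ)/def2-SVP, 18.3 kcal/mol at M06-2X/def2-TZVP, 19.4 kcal/mol at ωB97X-D/def2-SVP and 20.2 kcal/mol at ωB97M-V/def2-TZVP. I check the shifts one by one. In electronic energy in the gas phase, the change from B3LYP-D3(BJ)/def2-SVP to M06-2X/def2-TZVP//B3LYP-D3(BJ)/def2-SVP moves the barrier, counted from the reactant at its lowest located minimum, by 0.4 kcal/mol, which counts as about the same. And in electronic energy in the gas phase, the change from B3LYP-D3(BJ)/def2-SVP to ωB97X-D/def2-SVP//B3LYP-D3(BJ)/def2-SVP raises the barrier, counted from the reactant at its lowest located minimum, by 1.5 kcal/mol.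

Where does the step lead? The path ends with a reaction energy in electronic energy between the minima at the two ends of the path at ωB97M-V/def2-TZVP//B3LYP-D3(BJ)/def2-SVP in the gas phase that comes to -1.7 kcal/mol. Its two ends also show a reaction energy in electronic energy between the minima at the two ends of the path at B3LYP-D3(BJ)/def2-SVP in the gas phase that comes to -2.9 kcal/mol. The separate molecules give a reaction energy in electronic energy between the separate, relaxed molecules of the two sides at ωB97M-V/def2-TZVP//B3LYP-D3(BJ)/def2-SVP in the gas phase that comes to -3.7 kcal/mol. As for the energy of the whole step, the blind forecast of -4.0 kcal/mol for the reaction energy in electronic energy between the separate, relaxed molecules of the two sides at ωB97M-V/def2-TZVP//B3LYP-D3(BJ)/def2-SVP in the gas phase came out 0.3 kcal/mol too low, which counts as a hit.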